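The (trimethylsilyl)methyl member: `C[Si](C)(C)C[C:7]1=[CH:5][C@H:6]2[N:9]=[N:3][C@:2]1(C)[N:1]=[N:8]2>>C[Si](C)(C)C[c:7]1[c:2](C)[n:3][n:9][cH:6][cH:5]1.[N:8]#[N:1]`. The tert-butyl member: `CC(C)(C)[C:7]1=[CH:5][C@H:6]2[N:9]=[N:3][C@:2]1(C)[N:1]=[N:8]2>>CC(C)(C)[c:7]1[c:2](C)[n:3][n:9][cH:6][cH:5]1.[N:8]#[N:1]`. The two reactions shown share their class: either one, taken from left to right as drawn, is a retro-Diels-Alder loss of dinitrogen from the bicyclic adduct of an azine and an alkyne.

The single change between the two structures is the group on C7: a (trimethylsilyl)methyl group in the (trimethylsilyl)methyl member, a tert-butyl group in the tert-butyl member. On the left-hand side of each reaction stands one bicyclic molecule, with C2 and C6 as bridgeheads joined by three two-atom bridges, each a double bond: C7 and C5, N3 and N9, N1 and N8. On the right-hand side stand two molecules: a six-membered aromatic ring of C2, N3, N9, C6, C5 and C7, and dinitrogen, made of N1 and N8. In both members C2-N1 and N8-C6 are gone, and no pair of atoms unbonded on the left is bonded on the right. N1-N8, a double bond on the left, is a triple bond on the right. C2-N3, C2-C7, C6-N9 and C6-C5, drawn single on the left, gain double-bond character in the ring; N9-N3 and C7-C5, drawn double on the left, are bonds of the aromatic ring on the right. The group stands on C7 on both sides. C7 is one end of C7-C5 and lies next to C2, one end of the broken C2-N1.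

Lower means further towards the negative; at 1.0 kcal/mol or less apart, two reaction energies are too close to call; for both members the reaction energy is taken between the separate, relaxed molecules of the two sides, right-hand side less left-hand side; structures are not part of the comparison: reactants and products are the gas-phase ones in both media; what is compared throughout is the electronic reaction energy at B3LYP-D3(BJ)/def2-SVP. In the gas phase, -59.5 kcal/mol is computed as the reaction energy of the (trimethylsilyl)methyl member, -57.8 kcal/mol as that of the tert-butyl member: the (trimethylsilyl)methyl member is lower in reaction energy by 1.7 kcal/mol. The reaction energies in a conductor-like polarizable continuum model of acetonitrile are -61.8 kcal/mol (the (trimethylsilyl)methyl member) and -59.6 kcal/mol (the tert-butyl member); the (trimethylsilyl)methyl member's reaction energy is the lower of the two, by 2.2 kcal/mol. On paper, the tert-butyl member's reaction forwards and the (trimethylsilyl)methyl member's backwards add up to an exchange, whose energy is the tert-butyl member's reaction energy less the (trimethylsilyl)methyl member's. On going from the gas phase to the conductor-like model of acetonitrile the reaction energy of the (trimethylsilyl)methyl member shifts by -2.3 kcal/mol, the one of the tert-butyl member by -1.8 kcal/mol: the difference goes from +1.7 kcal/mol to +2.2 kcal/mol, a change of 0.5 kcal/mol. In this class, where 48 pairs of 35 reactions are counted, the median shift of a reaction energy is 1.8 kcal/mol in size, the median change of a difference 0.2 kcal/mol; eight in ten differences change by 0.5 kcal/mol or less; a lower member can be named in the gas phase in 26 pairs: in the conductor-like model of acetonitrile the same member is lower in 25, the other in none, and the call is too close in 1; that count includes this pair. Looking ahead to the next pair of this class, estimate the difference in the conductor-like model of acetonitrile by the one in the gas phase; eight times out of ten the two lie within 0.5 kcal/mol; of the 26 ranked pairs the ranking survives in 25; single reaction energies are shifted at least twice as much, 1.8 kcal/mol against 0.2 kcal/mol in the median; the 0.5 kcal/mol reflects how the differences scatter, not how accurate the continuum model is. For this pair the rule is off by 0.5 kcal/mol, a miss within the 0.5 kcal/mol that covers eight pairs in ten; in the gas phase as in the conductor-like model of acetonitrile, the lower reaction energy belongs to the (trimethylsilyl)methyl member.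

How often such an estimate holds was counted on some computed cases of the class; for further cases it may hold less often.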